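Look at the reactant with me, `N[C:8](=[C:1](O)O)[CH2:4][CH:2]=O`, and read off what sits where. C8 carries the amino group and is joined to two carbon neighbours. One neighbour is C1, which bears two hydroxyl groups and is drawn with a double bond to C8. The other neighbour is the methylene carbon C4, and C4 holds the formyl carbon C2. Now look at the product, `N[C:8]([C:1](O)(O)[CH:2]=O)=[CH2:4]`. The formyl group has moved. What must happen to the bonds? C1-C2 forms. C4-C2 breaks. In the drawing, C1-C8 drops to a single bond and C4-C8 rises to a double bond. You can count the reacting atoms yourself: C1, C8, C4 and C2 make a ring of four atoms at the transition state.

What would one expect from the drawings alone? A forecaster who saw only the structures reasoned that C2 would bridge C4 and C1 in a single transition state. It reasoned that there would be no intermediate to rest in, so the path should run in one stage. On the sequence, the forecaster argued that C1 would accept the new bond only once C2 had pulled away from C4. The forecaster mistakenly thought that the fragment left by the departing formyl group would be stabilized by the nitrogen lone pair through C8 (C8 is the middle carbon of that allyl fragment, where the lone pair cannot delocalize a charge or radical on the ends), and so argued that loosening C4-C2 should be the cheaper motion and should come before the making of C1-C2. The forecaster pictured poor orbital overlap in the bridged arrangement, so the barrier was expected to be large. The forecaster judged that the reaction energy would not lean strongly to either side, so the transition state should sit in the middle of the path.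

Now walk the path from the reactant end. Two conventions come before anything else. For the bonds, bond orders are Wiberg bond orders in the IAO basis and charges are IAO charges. For the energies, energies are given in electronic energy at B3LYP-D3(BJ)/def2-SVP in the gas phase, unless something else is named, and a barrier is counted from the minimum at the reactant end of the path.

Where do the two bonds of C2 stand at the start of the stretch? The calculation gives the answer for the formyl carbon: at 1% of the stretch of the path in which the bonds change the electronic energy at B3LYP-D3(BJ)/def2-SVP in the gas phase is 9.9 kcal/mol above the minimum at the reactant end of the path, with C1-C2 at 2.50 Å (bond order 0.10), C4-C2 at 1.51 Å (0.98).

Next, keep your eye on the same two distances at the top of the profile. There the calculation finds that at 58% of that stretch the energy is 38.8 kcal/mol, with C1-C2 at 1.71 Å (bond order 0.68), C4-C2 at 1.77 Å (0.68). This point is the saddle, and on its position the blind forecast that the transition state would be central holds: judged by how far the bond changes have come, the transition state is central.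

How high is the climb? The calculation gives a barrier in electronic energy above the minimum at the reactant end of the path at B3LYP-D3(BJ)/def2-SVP in the gas phase that comes to 38.8 kcal/mol. A second functional on the same geometry gives a barrier in electronic energy above the minimum at the reactant end of the path at ωB97M-V/def2-TZVP//B3LYP-D3(BJ)/def2-SVP in the gas phase that comes to 38.2 kcal/mol. On the height, the blind forecast of 40.0 kcal/mol for the barrier in electronic energy above the minimum at the reactant end of the path at B3LYP-D3(BJ)/def2-SVP in the gas phase came out 1.2 kcal/mol too high, which counts as a hit.

Do the bonds change in one sweep, or is there a pause? On the shape of the path, the blind forecast that the path would run in one stage holds: along the path the bonds change in one stage.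

And which of the two bonds at C2 moves sooner? Two markers answer this. For the new bond, C1-C2 reaches half of its change at 47% of the stretch of the path in which the bonds change. For the old bond, C4-C2 reaches half of its change at 65% of that stretch. On the sequence, the blind forecast that C4-C2 would change before C1-C2 along the path does not hold: along the path C4-C2 lags behind C1-C2.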